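The reaction of the bromo member is drawn as `Br[C:9]([CH:5]=[CH2:3])=[CH2:6].c1cc(C[CH:8]=[O:1])ccn1>>Br[C:9]1=[CH:5][CH2:3][C@@H:8](Cc2ccncc2)[O:1][CH2:6]1`: the diene `[CH2:3]=[CH:5][C:9](=[CH2:6])Br` meets the aldehyde `[O:1]=[CH:8]Cc1ccncc1`. Two bonds form, C3-C8 and C6-O1. As drawn, C5-C9 rises to a double bond, while C3-C5, C9-C6 and C8-O1 each drop to a single bond. The product `Br[C:9]1=[CH:5][CH2:3][C@@H:8](Cc2ccncc2)[O:1][CH2:6]1` holds a ring of six atoms. The aldehyde carbon C8 carries a methylene group linked to a pyridine ring, in both members alike. The methoxy member differs in one place only, its diene being `[CH2:3]=[CH:5][C:9](=[CH2:6])OC`. The varied group sits on C9, an atom at neither end of a new bond, and C9 stands directly beside C6.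

The forecaster reasoned that the aldehyde would accept electrons from the diene, so that a richer diene should have the lower barrier. It reasoned that the methoxy group would donate strongly through its lone pairs. The forecaster thought that bromine would donate only weakly and would drain the diene by induction. The forecaster concluded that the methoxy member would have the lower barrier; it judged that the gap would be clear.

Unless something else is named, barriers are counted from the separated molecules and given in electronic energy, in the gas phase, at ωB97M-V/def2-TZVP//B3LYP-D3(BJ)/def2-SVP. The blind forecast that the methoxy member would have the lower barrier does not hold: the barrier in electronic energy above the separated molecules at ωB97M-V/def2-TZVP//B3LYP-D3(BJ)/def2-SVP in the gas phase for the bromo member, 24.2 kcal/mol, is lower than that for the methoxy member, 27.0 kcal/mol. On the size of the gap, the blind forecast of 5.0 kcal/mol for the gap by which the methoxy member would lie below the other, both barriers taken in electronic energy above the separated molecules at ωB97M-V/def2-TZVP//B3LYP-D3(BJ)/def2-SVP in the gas phase, came out 7.8 kcal/mol too large. Between the two dienes, the barrier in electronic energy above the separated molecules at ωB97M-V/def2-TZVP//B3LYP-D3(BJ)/def2-SVP in the gas phase of the methoxy member lies 2.8 kcal/mol above that of the bromo member. The level used for the geometries has its own pair of values: the barrier in electronic energy above the separated molecules at B3LYP-D3(BJ)/def2-SVP in the gas phase for the methoxy member, 19.4 kcal/mol, is higher than that for the bromo member, 18.2 kcal/mol.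

Next come the transition states. Charges are IAO charges and bond orders are Wiberg bond orders in the IAO basis, at B3LYP-D3(BJ)/def2-SVP. The transition state is central in both members. The varied group stands beside C6. The bond to ask about at the outset is C6-O1. C6-O1 at the transition state of the methoxy member, 2.14 Å, is longer than that bond at the transition state of the bromo member, 2.00 Å. The other new bond starts from C3, at the opposite end of the diene. C3-C8 at the transition state of the methoxy member, 1.91 Å, is shorter than that bond at the transition state of the bromo member, 2.04 Å. At the transition state of the methoxy member, C6-O1 is less advanced than C3-C8. The two ends of the new carbon-oxygen bond also carry charge. The charge on C6 at the transition state of the methoxy member, -0.21 e, is more negative than that at the transition state of the bromo member, -0.14 e, and the charge on O1 at the transition state of the bromo member, -0.43 e, is more positive than that at the transition state of the methoxy member, -0.47 e. At the two ends of the new carbon-carbon bond, the two members are about the same in the charge on C3 and the charge on C8, all at the transition state. For the step from reactants to product, the reaction energy in electronic energy between the separate, relaxed molecules of the two sides at ωB97M-V/def2-TZVP//B3LYP-D3(BJ)/def2-SVP in the gas phase for the bromo member, -30.0 kcal/mol, and that for the methoxy member, -29.0 kcal/mol, are about the same.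

How does the barrier go with the C3-C8 distance at the transition state?

In this pair the lower barrier in electronic energy above the separated molecules at ωB97M-V/def2-TZVP//B3LYP-D3(BJ)/def2-SVP in the gas phase goes with the longer C3-C8 distance at the transition state.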